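Let us write the step on the board: `c1(Cl)[c:2]c(N(C[CH:5]=[CH2:1])C(=O)C)nc(SCc2cc3ccccc3cc2)n1>>Clc1[c:2]2[CH2:1][CH:5]CN(C(C)=O)c2nc(n1)SCc1cc2ccccc2cc1`. C1-C2 has to form, and no drawn bond has to break; C1-C5, a double bond in the reactant, turns into a single bond in the product. The step is a closure of a six-membered ring by an aryl radical at an allyl group.

Now the neighbours. C2 is the carbon with the open valence, in a ring that holds two nitrogens. On one side of C2 stands the ring carbon bearing chlorine, and on the other the ring carbon bearing the amide nitrogen. The ring carbon between the two ring nitrogens carries a sulfur with a naphthylmethyl group. The amide nitrogen carries an acetyl group and the allyl group, whose terminal methylene is C1 and whose inner carbon is C5. In the product, C1 is bonded to C2, and the open valence stands on C5.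

How close are C1 and C2 at the saddle point, and how much has C1-C5 stretched there? For the double bond we have C1-C5 at 1.32 Å at the reactant end. Side by side, the two bonds then show C1-C2 at 2.31 Å at the transition state and a C1-C5 distance of 1.35 Å at the transition state. The board then gets a C1-C2 distance of 1.50 Å at the end of the path, alongside a C1-C5 distance of 1.48 Å at the path's end.

How high is the barrier to closing this ring, and where does the step come out in energy? Now to the energies: counting starts at the starting minimum, in gas-phase electronic energy. The origin of both geometries and energies is OrbMol v2, a neural network potential. The calculation returns a 3.5 kcal/mol barrier. For the step as drawn, we write down a reaction energy that comes to -41.5 kcal/mol from one end of the path to the other. The path was traced from one initial conformer. The potential aims to copy ωB97M-V/def2-TZVPD.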